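The forecaster saw only the drawn structures, the list of bonds that change, and the level and medium of the intended calculation. It saw no energy, no length and no bond order. The reaction is `C/[C-:2]=[NH+:8]\[N:3](C)[CH2:9][CH3:1]>>C[N:3]=[CH2:9].C[C:2](=[NH:8])[CH3:1]`. In the reactant `C/[C-:2]=[NH+:8]\[N:3](C)[CH2:9][CH3:1]`, the carbon C2 carries a formal negative charge and is doubly bonded to N8, which carries a hydrogen and a formal positive charge. N8 is singly bonded to the amine nitrogen N3, and N3 bears a methyl group and an ethyl group made of the methylene carbon C9 and the methyl carbon C1. On the product side stand two neutral molecules, `[CH2:9]=[N:3]C` and `C[C:2]([CH3:1])=[NH:8]`. Between the two pictures C1-C2 forms, C9-C1 breaks and N3-N8 breaks, while C9-N3 rises to a double bond. The reacting atoms C2, N8, N3, C9 and C1 make up a ring of five atoms at the transition state.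

The forecaster reasoned that turning a charge-separated species with a weak nitrogen-nitrogen bond into two neutral imines should release much energy. It reasoned that a saturated methyl carbon bridging two carbons should be costly, because carbon was thought to hold such a three-centre arrangement less readily than hydrogen. The forecaster argued that the anionic carbon would pull the methyl group over, and that the weak, polarised nitrogen-nitrogen bond would ease the cost. A barrier between these two influences was what it guessed. For the geometry, the forecaster pictured the migrating methyl group about equally placed between its old and its new partner, so the bond to the old partner should be clearly stretched. It thought that the nitrogen-nitrogen bond would be stretched as well, since it should loosen easily. The forecaster judged that bond breaking would be advanced while bond making would be incomplete, and it concluded that the transition state should be central.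

Now the calculation. The saddle point shows 2.44 Å for C1-C2 and 2.07 Å for C9-C1 and 2.18 Å for N3-N8 at the transition state. The methyl group thus sits less evenly between its partners than the forecaster guessed, nearer the old one than the new. For the electronic side of the same picture, the bond orders are of Wiberg's kind, in the IAO basis and the charges are IAO charges, at B3LYP-D3(BJ)/def2-SVP on the data set's geometries. The calculation gives C1-C2 with a bond order of 0.25 at the transition state, C9-C1 with a bond order of 0.56 and N3-N8 with a bond order of 0.21. The bond that gains order appears as C9-N3 with a bond order of 1.46. On how far each has come: C1-C2 has made 25% of its change in bond order, and C9-C1 has made 45% of its change in bond order. For the nitrogen-nitrogen bond, N3-N8 has made 76% of its change in bond order. Over all of them, the three forming and breaking bonds have made 48% of their change in bond order on average, and the calculation gives a synchronicity of 0.72 at the transition state. The migrating carbon bears a charge of -0.50 e on C1 at the transition state, and its new partner a charge of 0.17 e on C2.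

The energies need a convention: what follows is electronic energy at B3LYP-D3/TZVP in the gas phase wherever nothing else is named, with each barrier counted from the reactant as the data set optimised it on its own. The energies are the RGD1 data set's own, at B3LYP-D3/TZVP; the set assigned the saddle point to this reaction with a trained classifier and reports no path followed from it at a DFT level; bond orders and charges are ours, at B3LYP-D3(BJ)/def2-SVP on the data set's geometries. The calculation gives a barrier of 55.7 kcal/mol in electronic energy at B3LYP-D3/TZVP in the gas phase (above the reactant as the data set optimised it on its own). For the balance of the two sides it gives a reaction energy of -45.7 kcal/mol in electronic energy at B3LYP-D3/TZVP in the gas phase (between the molecules of the two sides, each as the data set optimised it on its own). The back reaction meets a 101.4 kcal/mol reverse barrier in electronic energy at B3LYP-D3/TZVP in the gas phase (above the separate products, each as the data set optimised it on its own).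

The verdicts come guess by guess. On the height of the barrier: the blind forecast of 35.0 kcal/mol for the barrier in electronic energy at B3LYP-D3/TZVP in the gas phase (above the reactant as the data set optimised it on its own) came out 20.7 kcal/mol too low. On the bond from the methyl carbon to its old partner: the blind forecast of 2.05 Å for C9-C1 at the transition state came out 0.02 Å too short, which counts as a hit. On the nitrogen-nitrogen bond: the forecast of 1.85 Å for N3-N8 came out 0.33 Å too short. On the position of the saddle point: the blind forecast that the transition state would be central holds: the transition state is central.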